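`CC(C)[C:10]([C:6](C)=[O:8])=[C:2]=[O:9].C[C:5]#[CH:3]>>CC(C)[c:10]1[c:6](C)[o:8][cH:3][c:5](C)[c:2]1=[O:9]`

`CC(C)[C:10]([C:6](C)=[O:8])=[C:2]=[O:9].CO[C:5]#[CH:3]>>CO[c:5]1[c:2](=[O:9])[c:10](C(C)C)[c:6](C)[o:8][cH:3]1`

Each of the two reactions drawn here, read from left to right, is a [4+2] cycloaddition of an alpha-oxoketene with an alkyne to a 4H-pyran-4-one.

One thing differs between the two drawings: the group on C5 of the alkyne, methyl in the methyl member and methoxy in the methoxy member. C5 gains a bond, so the changed group sits directly on a reacting atom. The other alkyne carbon, C3, carries a hydrogen. The second molecule is the same in both members: a ketene whose carbonyl carbon C2 bears O9 and whose other carbon, C10, carries an isopropyl group and an acetyl group. In that acetyl group C6 is the carbonyl carbon and O8 its oxygen. In both members two bonds form, O8-C3 and C2-C5, and none is drawn as breaking. Among the bonds already there, C6-C10 rises to a double bond, O8-C6 drops to a single bond, C10-C2 drops to a single bond, and C3-C5 goes from triple to double. Each product has a six-membered ring with one oxygen in it. The ring runs O8, C3, C5, C2, C10, C6 and back to O8, with O9 as the ketone oxygen on C2. The isopropyl group stays on C10, and C5 holds the methyl or methoxy group next to C2.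

A barrier means, for both members, the height above the separated molecules; all barriers here are electronic energies in the gas phase; which barrier is the lower is said only for gaps over 1.0 kcal/mol; one set of geometries, from B3LYP-D3(BJ)/def2-SVP, serves both levels.

The methyl member comes to a barrier of 29.1 kcal/mol at M06-2X/def2-TZVP, the methoxy member to one of 30.3 kcal/mol: the two lie 1.2 kcal/mol apart, and the methyl member has the lower barrier.

At ωB97M-V/def2-TZVP the barrier is 27.4 kcal/mol for the methyl member and 27.9 kcal/mol for the methoxy member: 0.5 kcal/mol apart, and so too close to call.

Set against M06-2X/def2-TZVP, ωB97M-V/def2-TZVP moves the methyl member's barrier by -1.7 kcal/mol and the methoxy member's by -2.4 kcal/mol; with its sign, as the methoxy member's barrier less the methyl member's, the gap reads +1.2 kcal/mol and then +0.5 kcal/mol: a move of 0.7 kcal/mol.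

Among 333 counted pairs that 229 reactions of the class form, by size, the median move is 0.9 kcal/mol for a barrier and 0.3 kcal/mol for a gap, and eight gaps of ten move by 0.5 kcal/mol or less; counted over the 231 pairs whose gap is called at M06-2X/def2-TZVP: the same order at ωB97M-V/def2-TZVP in 212, the other order in none, too close to call in 19; the count takes in this pair too.

Should a further pair of this class come up, the gap at ωB97M-V/def2-TZVP is usually found within 0.5 kcal/mol of the gap at M06-2X/def2-TZVP; a single barrier is another matter: its median move, 0.9 kcal/mol, is at least twice the gap's, 0.3 kcal/mol; these numbers are on the change of level alone, not on how true either level is.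

This pair's gap moves by 0.7 kcal/mol, beyond the allowance of 0.5 kcal/mol; the pair's order, called at M06-2X/def2-TZVP, comes too close to call at ωB97M-V/def2-TZVP.

How often such an estimate holds was counted on some computed cases of the class; for further cases it may hold less often.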